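How high is the barrier for the step `CS[C@@]1(C)C[C@H:9]2[CH:3]=[N:6][C@:2]1(C)[N:7]=[N:4]2>>CS[C@@]1(C)C[CH:9]=[CH:3][N:6]=[C:2]1C.[N:4]#[N:7]`, and which bonds change on the way?

Two bonds have to be broken: C2-N7 breaks and N4-C9 breaks. No bond has to be made between atoms that start apart; the rest of the change lies in the order of four bonds already present. N7-N4 rises to a triple bond, C2-N6 rises to a double bond, C9-C3 rises to a double bond, and C3-N6 drops to a single bond.

The reactant `CS[C@@]1(C)C[C@H:9]2[CH:3]=[N:6][C@:2]1(C)[N:7]=[N:4]2` is a bicycle with C2 and C9 as its bridgeheads, joined by three bridges of two atoms each. One bridge is N7 and N4, linked by a double bond. A second is C3 and N6, also linked by a double bond. The third is a methylene group on C9 and a quaternary carbon on C2, and that carbon carries a methyl group and a methylthio group. C2 bears a methyl group of its own, while C9 and C3 each bear one hydrogen. The ring through C2, N7, N4, C9, C3 and N6 has six atoms as drawn, and it holds both double bonds.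

Taking N7 and N4 out leaves `CS[C@@]1(C)C[CH:9]=[CH:3][N:6]=[C:2]1C`, again a ring of six atoms: the methylene group is joined to C9, C9 to C3, C3 to N6, N6 to C2, and C2 to the quaternary carbon. The two nitrogens leave as `[N:4]#[N:7]`. The drawn products have double bonds at C9-C3 and C2-N6, with the single bond C3-N6 between them, and a triple bond at N7-N4. The quaternary carbon remains a stereocentre in the ring product, whereas C2 and C9 are stereocentres in the reactant alone.

What remains to be answered is the cost of reaching the saddle point of this change. Energies are electronic, at B3LYP-D3(BJ)/def2-SVP; the barrier is counted from the minimum at the reactant end of the path; each number in a solvent rests on single points at the gas-phase geometries and is set against the gas phase; 0.5 kcal/mol or less counts as about the same. The calculation gives the step a barrier of 5.7 kcal/mol in the gas phase. With the conductor-like model, acetonitrile raises the barrier by 1.7 kcal/mol; toluene raises it by 0.9 kcal/mol. With SMD, acetonitrile raises the barrier by 2.1 kcal/mol; toluene raises it by 1.0 kcal/mol. For each solvent the two continuum models, the conductor-like one and SMD, give barriers within 0.5 kcal/mol of each other. By charge is meant the IAO charge. The labelled atoms as drawn are the bridgeheads C2 and C9, the bridge atoms C3 and N6, and the bridge nitrogens N7 and N4; at them C2-N7 breaks, N4-C9 breaks, N7-N4 rises to a triple bond, C2-N6 rises to a double bond, C9-C3 rises to a double bond and C3-N6 drops to a single bond. The labelled atoms bear about as much charge, whatever its sign, at the transition state as at the reactant end of the path. In every 100 steps computed alike whose labelled atoms bear about as much charge, signs aside, at the transition state, acetonitrile in the conductor-like model lowers the barrier in 54, raises it in 13 and leaves it about the same in 33: this step belongs to the 13 with the higher barrier; in SMD acetonitrile raises this step's barrier.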